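Begin with what the forecaster had in front of it. It had the two structures, the list of bonds that change, the level and the medium, and it had no number from the calculation. What can you read off the drawing? Here is the step: `CC(C)[C:7]1=[CH:2][C:4](=O)[C@H:9]1F>>CC(C)/[C:7]([CH:2]=[C:4]=O)=[CH:9]\F`.

As drawn, from left to right, this step is an electrocyclic ring opening of a cyclobutenone to a vinylketene.

The reactant is a four-membered ring that carries a carbonyl group, a fluorine and an isopropyl group. The fluorine sits on C9, the isopropyl group on C7, and the carbonyl oxygen on C4. C4-C9 breaks. C4-C2 rises to a double bond, C7-C9 rises to a double bond, and C2-C7 drops to a single bond. Nothing leaves and nothing is transferred.

So what would you make of this ring? The forecaster reasoned that the barrier would be set by how far the ring had opened when the new pi system began to form. It argued that the fluorine on the twisting carbon C9 should rotate outward. The forecaster thought that its lone pairs would then donate into the breaking bond. That donation should bring the barrier below that of the unsubstituted ring. The isopropyl group on C7 was expected to act as a spectator. The forecaster judged that the carbonyl would make the breaking bond a comparatively weak one. It inferred a figure for the barrier from these points. At the transition state, C4-C9 should be stretched past a normal single bond and still be unbroken. The outward fluorine should make that stretch slightly smaller than in the parent ring. The forecaster reasoned that a partly opened ring and a nearly thermoneutral step would put the transition state near the middle of the path.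

Now you can open the calculation. Unless something else is named, an energy here is a free energy (low modes after Grimme, 1 M) at ωB97M-V/def2-TZVP on geometries from B3LYP-D3(BJ)/def2-SVP in the gas phase, and a barrier is counted from the minimum at the reactant end of the path. The path runs in one stage.

Take the height first. The calculation gives a barrier in free energy (low modes after Grimme, 1 M) above the minimum at the reactant end of the path at ωB97M-V/def2-TZVP//B3LYP-D3(BJ)/def2-SVP in the gas phase that comes to 24.6 kcal/mol. The blind forecast of 27.0 kcal/mol for the barrier in free energy (low modes after Grimme, 1 M) above the minimum at the reactant end of the path at ωB97M-V/def2-TZVP//B3LYP-D3(BJ)/def2-SVP in the gas phase was 2.4 kcal/mol too high.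

What about the far end of the path? Next comes a reaction energy in free energy (low modes after Grimme, 1 M) between the minima at the two ends of the path at ωB97M-V/def2-TZVP//B3LYP-D3(BJ)/def2-SVP in the gas phase that comes to 1.5 kcal/mol.

Turn now to the bond that breaks. The ring starts with a C4-C9 distance of 1.57 Å at the reactant end of the path, and the optimised saddle point has a C4-C9 distance of 2.10 Å at the transition state. The forecast of 2.10 Å for C4-C9 was exactly right, which counts as a hit.

What happens to the electrons? By bond order is meant the Wiberg bond order in the IAO basis, by charge the IAO charge, at B3LYP-D3(BJ)/def2-SVP. The carbonyl carbon appears as C4 with a charge of 0.35 e at the reactant end of the path and C4 with a charge of 0.38 e at the transition state. Its partner in the breaking bond appears as C9 with a charge of 0.12 e at the reactant end of the path and C9 with a charge of 0.05 e at the transition state.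

How far have the bonds come? The saddle point carries a C4-C9 bond order of 0.41, and C4-C9 has made 57% of its change in bond order. Around the rest of the ring you find a C4-C2 bond order of 1.35, a C7-C9 bond order of 1.31 and a C2-C7 bond order of 1.37.

Where on the path does that place the saddle point? The blind forecast that the transition state would be central holds: the transition state is central.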